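A: Start with the drawn structure, `[CH2:11]=[CH:7][CH2:2][O:8][c:10]1[cH:3][cH:4][c:6](-c2ccccc2F)[cH:13][cH:9]1`. Ring carbon C10 carries the ether oxygen O8, and O8 carries an allyl group: the methylene C2, then C7, then the terminal C11.

B: And the neighbours of C10?

A: C3 stands next to it on one side and C9 on the other, each bearing a hydrogen. The fluorophenyl ring sits on C6, across the ring from C10.

B: What happens to all that?

A: Drawn with labels, the step is `Fc1ccccc1-[c:6]1[cH:4][cH:3][c:10]([O:8][CH2:2][CH:7]=[CH2:11])[cH:9][cH:13]1>>Fc1ccccc1[C:6]1=[CH:4][C@@H:3]([CH2:11][CH:7]=[CH2:2])[C:10](=[O:8])[CH:9]=[CH:13]1`. C3-C11 forms and O8-C2 breaks. C10-O8 gains double-bond character, the allyl double bond shifts from C7-C11 to C2-C7, and C3 ends up tetrahedral, holding its hydrogen and the new allyl group.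

B: Where is the fork, if the bonds are the same?

A: It lies in the shape of the six-membered ring of O8, C2, C7, C11, C3 and C10. At the saddle point those six atoms lie roughly as in the chair form of cyclohexane on one path and as in its boat form on the other. The chair path ends at `[CH2:2]=[CH:7][CH2:11][C@@H:3]1[CH:4]=[C:6](c2ccccc2F)[CH:13]=[CH:9][C:10]1=[O:8]` and the boat path at `[CH2:2]=[CH:7][CH2:11][C@H:3]1[CH:4]=[C:6](c2ccccc2F)C=C[C:10]1=[O:8]`. The two drawings differ only in the sense at C3: they are mirror images, and the hand drawn is arbitrary, since each path gives both enantiomers.

B: What would one have guessed from the structures alone?

A: The forecaster reasoned that the chair would keep the two partial pi systems from eclipsing. It reasoned that the boat would set C7 right above the ring framework. The forecaster thought that the ring carbons could not pucker to give the boat any relief. The forecaster argued that the fluorophenyl group on C6 would act on both paths almost equally. The forecaster expected that the chair path would have the lower barrier, and it guessed a size for the gap between the two.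

B: Now the energies.

A: The level is ωB97M-V/def2-TZVP//B3LYP-D3(BJ)/def2-SVP in the gas phase and the energies are given in electronic energy, unless something else is named; a barrier is counted from the reactant at its lowest located minimum. The blind forecast that the chair path would have the lower barrier holds: the barrier in electronic energy above the reactant at its lowest located minimum at ωB97M-V/def2-TZVP//B3LYP-D3(BJ)/def2-SVP in the gas phase on the chair path, 40.2 kcal/mol, is lower than that on the boat path, 44.8 kcal/mol.

B: And the size of the gap?

A: The blind forecast of 5.0 kcal/mol for the gap by which the chair path would lie below the other, both barriers taken in electronic energy above the reactant at its lowest located minimum at ωB97M-V/def2-TZVP//B3LYP-D3(BJ)/def2-SVP in the gas phase, came out 0.4 kcal/mol too large, which counts as a hit. Between the two paths from their common reactant, the barrier in electronic energy above the reactant at its lowest located minimum at ωB97M-V/def2-TZVP//B3LYP-D3(BJ)/def2-SVP in the gas phase of the chair path lies 4.6 kcal/mol below that of the boat path. The chair path is favoured over the boat path, of the paths computed.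

B: And the products?

A: The reaction energy in electronic energy between the separate, relaxed molecules of the two sides at ωB97M-V/def2-TZVP//B3LYP-D3(BJ)/def2-SVP in the gas phase on the boat path, 8.9 kcal/mol, and that on the chair path, 8.9 kcal/mol, are about the same.

B: Then what sets the two saddle points apart? How far have the bonds come?

A: By bond order is meant the Wiberg bond order in the IAO basis, at B3LYP-D3(BJ)/def2-SVP. The mean share of their change in bond order that the two forming and breaking bonds have made at the boat transition state, 55%, and that at the chair transition state, 55%, are about the same. The transition state is central in both paths.

B: And the geometry itself?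

A: The optimised chair structure has C3-C11 at 2.21 Å and O8-C2 at 2.15 Å at the chair transition state, and the boat structure has C3-C11 at 2.28 Å and O8-C2 at 2.23 Å at the boat transition state. The synchronicity at the chair transition state, 0.71, is larger than that at the boat transition state, 0.64.

B: Which of the two bonds has moved further at each saddle point?

A: O8-C2 is further along than C3-C11 at the chair transition state, and O8-C2 is further along than C3-C11 at the boat transition state.

B: What do the barriers look like at the level of the geometries?

A: The barrier in electronic energy above the reactant at its lowest located minimum at B3LYP-D3(BJ)/def2-SVP in the gas phase on the boat path, 37.5 kcal/mol, is higher than that on the chair path, 34.3 kcal/mol.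

B: Does the O8-C2 distance at the transition state go along with the barrier in this pair?

A: In this pair the lower barrier in electronic energy above the reactant at its lowest located minimum at ωB97M-V/def2-TZVP//B3LYP-D3(BJ)/def2-SVP in the gas phase goes with the shorter O8-C2 distance at the transition state.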